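A sceptic starts from the drawing alone: `C[Si](C)(C)O[C:4]1=[CH:1][C:7](=O)[C@@H:8]1C>>C[Si](C)(C)O/[C:4](=[CH:8]/C)[CH:1]=[C:7]=O`. The ring of the reactant has four carbon atoms. C4 carries the trimethylsiloxy group, an oxygen that links the ring to a silicon atom with three methyl groups, and C4 has a double bond to C1. C1 has one hydrogen and stands between C4 and C7. C7 is the carbonyl carbon, with its oxygen drawn as a double bond. C8 carries a methyl group and one hydrogen, and it closes the ring by its bonds to C4 and C7.

As drawn, from left to right, this step is an electrocyclic ring opening of a cyclobutenone to a vinylketene.

Now compare the two sides of the drawing. C7-C8 breaks. C7-C1 rises to a double bond, C4-C8 rises to a double bond, and C1-C4 drops to a single bond. On the right, the four former ring carbons form an open chain in the order C8, C4, C1, C7. C7 stands between C1 and its oxygen, with a double bond to each. C4 keeps the trimethylsiloxy group, and C8 keeps its methyl group and its hydrogen.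

That much comes from the drawing, and every further claim needs a number behind it. Unless something else is named, an energy here is an electronic energy at B3LYP-D3(BJ)/def2-SVP in the gas phase, and a barrier is counted from the minimum at the reactant end of the path. The bond orders are of Wiberg's kind, in the IAO basis and the charges are IAO charges.

The bond to watch is C7-C8, the one bond drawn as breaking. How long is it part of the way up, and at what energy? At 27% of the stretch of the path in which the bonds change the electronic energy at B3LYP-D3(BJ)/def2-SVP in the gas phase is 21.3 kcal/mol above the minimum at the reactant end of the path, with C7-C8 at 1.89 Å (bond order 0.66). Where on the stretch does this bond pass the midpoint of its change? C7-C8 reaches half of its change at 45% of the stretch of the path in which the bonds change.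

How high does the path go? The calculation gives a barrier of 27.2 kcal/mol in electronic energy above the minimum at the reactant end of the path at B3LYP-D3(BJ)/def2-SVP in the gas phase. Beside it stands a barrier of 30.6 kcal/mol in electronic energy above the minimum at the reactant end of the path at ωB97M-V/def2-TZVP//B3LYP-D3(BJ)/def2-SVP in the gas phase.

Where does the transition state lie? The transition state comes at 52% of the stretch of the path in which the bonds change. How far has the bond change come there? Judged by how far the bond change has come at the transition state, 59% (under 40% early, over 60% late), the transition state is central; the per cent of the stretch says where it lies on the way, which is another measure. And what of C7-C8 at that spot? At 52% of the stretch of the path in which the bonds change the electronic energy at B3LYP-D3(BJ)/def2-SVP in the gas phase is 27.2 kcal/mol above the minimum at the reactant end of the path, with C7-C8 at 2.14 Å (bond order 0.39).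

The point at 52% of that stretch is not the path's end: its energy stands 22.5 kcal/mol above the minimum at the product end of the path. The step carries a reaction energy of 4.7 kcal/mol in electronic energy between the minima at the two ends of the path at B3LYP-D3(BJ)/def2-SVP in the gas phase.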